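The bonds to be made in `O=C(C(F)(F)F)/[CH:1]=[S+:6]/[O-:2].COC(=O)CC[C:3]#[CH:8]>>COC(=O)CC[C:3]1=[CH:8][C@@H:1](C(=O)C(F)(F)F)[S:6][O:2]1` are C1-C8 and O2-C3. No drawn bond disappears. C1-S6 drops to a single bond, and C8-C3 goes from a triple to a double bond. The molecule `O=C(/[CH:1]=[S+:6]/[O-:2])C(F)(F)F` supplies C1, S6 and O2, with S6 standing between C1 and O2, while the terminal alkyne `[CH:8]#[C:3]CCC(=O)OC` supplies C3 and C8. C1 and O2 thus become bonded to the two ends of the alkyne unit, and a ring of five atoms closes, with C1, S6, O2, C3 and C8 in it. The second reaction keeps the first molecule and replaces the alkyne by `[CH:8]#[C:3]Cc1ccccn1`. In both alkynes C8 carries hydrogen and C3 carries a methylene group. That methylene bears a (methoxycarbonyl)methyl group in one member and a 2-pyridyl group in the other. The varied group stands off the reacting atoms, with the methylene between it and C3.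

How high is the barrier in each member? How long is each new bond at the transition state, and do the charges on the reacting atoms differ? Where does the step end?

The setting, unless another is named: electronic energy, ωB97M-V/def2-TZVP//B3LYP-D3(BJ)/def2-SVP, the gas phase, with a barrier measured from the separated molecules. In the calculation, from the (methoxycarbonyl)methyl member to the 2-pyridyl member the barrier in electronic energy above the separated molecules at ωB97M-V/def2-TZVP//B3LYP-D3(BJ)/def2-SVP in the gas phase goes up by 1.1 kcal/mol, from 20.6 kcal/mol to 21.7 kcal/mol.

The two saddle points come next. Bond orders are Wiberg bond orders in the IAO basis and charges are IAO charges, at B3LYP-D3(BJ)/def2-SVP. The methylene that carries the varied group is bonded to C3. The bond to ask about next is O2-C3, the one that reaches C3. In the optimised structures, O2-C3 at the transition state of the (methoxycarbonyl)methyl member, 2.22 Å, is longer than that bond at the transition state of the 2-pyridyl member, 2.18 Å. The other new bond joins C1 to C8, the alkyne carbon that carries hydrogen. For C1-C8, the saddle points show a C1-C8 distance of 2.14 Å at the transition state of the (methoxycarbonyl)methyl member and a C1-C8 distance of 2.17 Å at the transition state of the 2-pyridyl member.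

What of the charges on the four atoms that take up the new bonds? The two members are about the same in the charge on C1, the charge on O2, the charge on C8 and the charge on C3, all at the transition state. How far along the path do the saddle points stand? The transition state is early in both members.

The step ends at the closed ring, `COC(=O)CC[C:3]1=[CH:8][C@@H:1](C(=O)C(F)(F)F)[S:6][O:2]1` in the (methoxycarbonyl)methyl member and `O=C([C@H:1]1[CH:8]=[C:3](Cc2ccccn2)[O:2][S:6]1)C(F)(F)F` in the 2-pyridyl member, each with C3 bonded to O2 and a double bond left between C3 and C8. How do the two reaction energies compare? The reaction energy in electronic energy between the separate, relaxed molecules of the two sides at ωB97M-V/def2-TZVP//B3LYP-D3(BJ)/def2-SVP in the gas phase for the (methoxycarbonyl)methyl member, -57.0 kcal/mol, is lower than that for the 2-pyridyl member, -55.7 kcal/mol. One further pair of barriers remains: the barrier in electronic energy above the separated molecules at B3LYP-D3(BJ)/def2-SVP in the gas phase for the (methoxycarbonyl)methyl member, 7.3 kcal/mol, is lower than that for the 2-pyridyl member, 10.3 kcal/mol.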